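The bonds to be made and broken, named by the labels of their atoms, are read from the reaction as drawn: `C#C[N+:7](C)([O-:3])[CH3:8]>>C#C[N:7](C)[O:3][CH3:8]`. In this step a carbon-oxygen bond forms and a carbon-nitrogen bond breaks; the steps of its class, steps that start from one molecule, taken from a public data set and computed anew, all share this pattern of bonds between the same elements. In the steps of one class the same bonds change and the same ones share an atom; the members have at most 10 non-hydrogen atoms. The new bond is C8-O3, the bond that breaks is C8-N7, and C8 is the atom that the two share. The reactant is a small amine oxide with two opposite formal charges on neighbouring atoms. N7 carries the positive charge and has four neighbours: the ethynyl group, attached through one of its carbons, a methyl group, the methyl carbon C8, and O3. O3 carries the negative charge and is bonded to N7 alone. C8 bears three hydrogens, and N7 is its sole neighbour among the non-hydrogen atoms. C8 and O3 therefore stand on the same atom, with N7 between them, and the step joins these two directly. In the product, O3 bears C8 as a methoxy group on N7, and N7 has three neighbours. Neither N7 nor O3 bears a formal charge there.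

Barriers from the minimum at the reactant end of the path, in electronic energy, in the gas phase, on geometries optimised at B3LYP-D3(BJ)/def2-SVP. +0.6 kcal/mol: by so much this step's barrier moves from B3LYP/def2-SVP, 48.1 kcal/mol, to B3LYP-D3(BJ)/def2-SVP, 48.7 kcal/mol. The class's own record, 145 steps computed alike: a median move of +0.8 kcal/mol, eight of ten from +0.2 kcal/mol to +1.2 kcal/mol: this step lies inside that span. What carries over to a next step computed alike is the barrier at B3LYP/def2-SVP plus the class's median, with an allowance of 0.6 kcal/mol, as an estimate of the barrier at B3LYP-D3(BJ)/def2-SVP: eight of ten or more of the counted steps lay inside. This step's own barriers, 48.1 kcal/mol at B3LYP/def2-SVP and 48.7 kcal/mol at B3LYP-D3(BJ)/def2-SVP, differ by 0.6 kcal/mol; the sum with the median, 48.9 kcal/mol, is 0.2 kcal/mol off, within the allowance. This step belongs to the 145 steps counted.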